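In `N#C[CH2:7][NH2:6]>>N#C[CH-:7][NH3+:6]` the bond to make is N6-H7 and the bond to break is C7-H7. A class here gathers steps in which the same bonds change; in this step a hydrogen-nitrogen bond forms and a carbon-hydrogen bond breaks; its fellow members are steps that start from one molecule, from two public data sets, recomputed here. Membership goes by the changing bonds and by which of them share an atom, not by what else the molecule bears; the largest member has 9 non-hydrogen atoms.

The reactant is aminoacetonitrile, a chain of four non-hydrogen atoms: the nitrogen of the cyano group, the carbon of that group, then C7, then N6. The cyano group holds a carbon-nitrogen triple bond and is attached to C7 through its carbon. C7 is a methylene carbon with four single bonds: to H7, to a second hydrogen, to the cyano carbon and to N6. N6 is a primary amine nitrogen with three single bonds: to C7 and to two hydrogens. Every atom in this drawing is formally neutral. C7 and N6 are directly bonded, so H7 starts on the neighbour of the atom that receives it, and no second molecule appears on either side of the arrow.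

The product is new in one bond, N6-H7. N6 now bears three hydrogens and a formal positive charge, with four bonds in all. C7 now bears a single hydrogen and a formal negative charge, with three bonds in all. These two formal charges stand on adjacent atoms and cancel.

B3LYP-D3(BJ)/def2-SVP for energies, geometries and harmonic frequencies alike, an ideal gas at 298.15 K and 1 atm; in this class one molecule passes through the saddle point, and barriers count from the minimum at the reactant end of the path. Zero-point energy, thermal enthalpy and entropy all change on the way up; the first two changes, and minus the temperature times the third, make the electronic barrier a free energy of activation. In electronic energy the barrier is 69.4 kcal/mol, in free energy 65.1 kcal/mol: this step's correction comes to -4.3 kcal/mol. The entropy term alone comes to -0.4 kcal/mol: a single molecule keeps its translation and nearly all its rotation on the way to the saddle point. Counted over 197 of the class's steps, the correction has a median of -3.7 kcal/mol; the middle four fifths reach from -4.4 kcal/mol to -3.0 kcal/mol; the step told here lies inside that range. For a further step of the class: its electronic barrier less 3.7 kcal/mol, margin 0.7 kcal/mol: enough in at least four of five counted steps. On this step the rule predicts 65.7 kcal/mol, the calculation finds 65.1 kcal/mol, 0.6 kcal/mol away, inside the margin.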